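`[CH:7]#[N+:9][O-:1].CN(C)C(=O)[C:3]#[N:6]`

Bonds to make: C7-N6 and O1-C3, in `[CH:7]#[N+:9][O-:1].CN(C)C(=O)[C:3]#[N:6]>>CN(C)C(=O)[c:3]1[o:1][n:9][cH:7][n:6]1`. The step drawn here, read from left to right, is a 1,3-dipolar cycloaddition of a nitrile oxide to a nitrile.

Note to self on the partners. The first molecule, `[CH:7]#[N+:9][O-:1]`, is a chain of three heavy atoms: C7 carries the one hydrogen and a triple bond to N9, N9 carries the formal plus charge, and O1, bonded to N9 alone, carries the formal minus charge. The ends of that chain are C7 and O1, and these are the two atoms that take up new bonds. The second molecule, `CN(C)C(=O)[C:3]#[N:6]`, has a triple bond between C3 and N6. N6 is terminal. C3 is bonded to N6 and to the carbonyl carbon of a dimethylamide group, whose nitrogen bears two methyl groups. That group is a substituent on C3, and none of its bonds is among those that change.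

The pairing to remember: the carbon end of the chain bonds to the nitrile nitrogen, and the oxygen end bonds to the nitrile carbon. Two bonds form and none breaks outright. At the saddle point the reacting atoms C7, N9, O1, C3 and N6 form a ring of five atoms.

New in the product is a ring of five atoms, closed by C7-N6 and O1-C3. Drawn with localised bonds, it has C7-N9 and N6-C3 as double bonds. C7 still bears its hydrogen, C3 bears the dimethylamide group, and the formal charges are gone.

On geometries from B3LYP-D3(BJ)/def2-SVP throughout: electronic energies in the gas phase, with barriers from the separated molecules. 10.3 kcal/mol at B3LYP-D3(BJ)/def2-SVP, 14.2 kcal/mol at ωB97M-V/def2-TZVP: this step's barrier moves by +3.9 kcal/mol between the two. The class's own record, 63 steps computed alike: a median move of +3.8 kcal/mol, eight of ten from +3.1 kcal/mol to +4.5 kcal/mol: this step lies inside that span. What to allow for on a next step of this class computed alike: 0.7 kcal/mol around the barrier at B3LYP-D3(BJ)/def2-SVP with the class's median added, as in eight of ten or more of these steps. On this step itself 10.3 kcal/mol with the median added gives 14.1 kcal/mol, 0.1 kcal/mol from the 14.2 kcal/mol at ωB97M-V/def2-TZVP: within that allowance; taken as it is, the barrier at B3LYP-D3(BJ)/def2-SVP misses that at ωB97M-V/def2-TZVP by 3.9 kcal/mol; this step is one of the 63 steps counted.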